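Read the reactant `C=[C:7]([C:1](=O)O)[C:3](C)(C)[OH:9]` as drawn. C7 is an alkene carbon that carries two substituents: the carboxylic acid carbon C1 and the tertiary carbon C3. C3 in turn bears two methyl groups and the hydroxyl oxygen O9. The products are `C=[C:7]=[C:3](C)C` and `O=[C:1](O)[OH:9]`. Setting the two sides next to each other, O9 with its hydrogen sits on C1 in the product and not on C3. So C1-O9 forms, C1-C7 breaks and C3-O9 breaks, while C3-C7 rises to a double bond. The four reacting atoms C1, C7, C3 and O9 make a ring of four atoms at the transition state.

What has to be known before anything is said about cost? How long are the three forming and breaking bonds at the saddle point, and what share of its change has each made there? And whose numbers are these?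

The energies are electronic energies at B3LYP-D3/TZVP in the gas phase, each side as the set optimised it, each molecule on its own: the energies and the saddle point come from the RGD1 data set, which assigned the saddle point to this reaction with a trained classifier and reports no path followed from it at a DFT level. Ours are the bond orders (Wiberg, IAO basis) and the IAO charges, at B3LYP-D3(BJ)/def2-SVP on the set's geometries.

The optimised saddle point has lengths of 1.52 Å for C1-O9 and 1.64 Å for C1-C7 and 2.28 Å for C3-O9 at the transition state. Lengths alone do not tell how much bonding is left, and the bond orders speak to that: the bond order of C1-C7 at the transition state, 0.72, is larger than that of C3-O9, 0.17. The new bond to oxygen shows a C1-O9 bond order of 0.75 at the transition state, and the bond that becomes the second double bond of the allene shows a C3-C7 bond order of 1.18.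

How do the two breaking bonds compare in their shares of change? On the bond to oxygen, C3-O9 has made 82% of its change in bond order; on the bond to the acid carbon, C1-C7 has made 23% of its change in bond order. Set side by side, at the transition state, C1-C7 is less advanced than C3-O9. What of the forming bond? Here C1-O9 has made 68% of its change in bond order at the transition state, and C1-O9 is further along than C1-C7 at the transition state.

Does this picture stand nearer to the reactant or to the products? Counted over the bonds, on average the three forming and breaking bonds stand at 58% of their change in bond order at the transition state, and the saddle point is central.

Only now the question of height. For the four-membered arrangement the calculation finds a 68.6 kcal/mol barrier above the reactant. How do the two sides compare? The allene and carbonic acid come out with a reaction energy that comes to 33.8 kcal/mol. What remains is the way back, for which there is a reverse barrier above the separate products that comes to 34.9 kcal/mol.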